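The step as drawn: `NC(c1cccc2c1[n:2]nn(c2=O)-c1ccccc1)=O.[CH3:5][Cl:1]>>[CH3:5][n+:2]1nn(c(c2cccc(C(N)=O)c12)=O)-c1ccccc1.[Cl-:1]`.

N2 is a ring nitrogen with a second ring nitrogen on one side and a ring-fusion carbon on the other. The carbon next to that fusion carbon bears the amide group. Beyond the second ring nitrogen stands a third, which carries the phenyl group and is bonded to the ring carbonyl carbon. C5 carries three hydrogens and Cl1. Two bonds change: N2-C5 forms and C5-Cl1 breaks. In the product N2 bears C5 and a positive formal charge, and Cl1 is a chloride ion.

The step is a displacement of halide from an alkyl halide by a pyridine-type nitrogen.

How high is the barrier of this step? Is that one number for one saddle point, or several?

For the energies, the measure is gas-phase electronic energy, from the isolated molecules, save where noted. A neural network potential named OrbMol v2 supplied both geometries and energies. In the calculation this saddle point has a barrier of 41.4 kcal/mol, in electronic energy, above the separated molecules. The path was traced from a single starting conformer.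

What does the kind of energy do to that number? The next kind available here is free energy, with its low modes treated after Grimme. In that treatment each vibration's entropy lies between that of a harmonic oscillator and that of a free rotor, the softer vibrations closer to the rotor, while zero-point energy and enthalpy stay harmonic. Free energy (298 K and 1 atm, Grimme's treatment of low modes) instead of electronic energy lifts the barrier from the separate molecules by 12.3 kcal/mol. The free-energy figure is a barrier of 53.7 kcal/mol, in free energy, above the separated molecules.

From where is the count made? The two partners can stand apart, or they can lie together in one minimum on the reactant side. The electronic barrier is 3.3 kcal/mol higher from the complex of the two partners than from the separated molecules. The same saddle point stands at a barrier of 44.7 kcal/mol, in electronic energy, above the partners' complex. The potential approximates ωB97M-V/def2-TZVPD.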